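I write the step down as drawn: `COC(OC)/[C:1](C)=[S+:6]/[O-:3].FC(F)(F)[C:8]#[C:5]C(F)(F)F>>COC(OC)[C@:1]1(C)[S:6][O:3][C:5](C(F)(F)F)=[C:8]1C(F)(F)F`. I read the left molecule first. C1 carries a methyl group and a dimethoxymethyl group, and it is double-bonded to S6. S6 holds the formal positive charge and is bonded to O3, which holds the formal negative charge. In the other molecule, C8 and C5 are joined by a triple bond, and each carries a trifluoromethyl group. Now I pair the ends. C1 must reach C8, and O3 must reach C5. Two bonds form: C1-C8 and O3-C5. C1-S6 drops to a single bond. C8-C5 drops to a double bond. The product is a five-membered ring with sulfur and oxygen side by side.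

The step drawn here, read from left to right, is a 1,3-dipolar cycloaddition of a sulfine (a thiocarbonyl oxide) to an alkyne.

Now my questions. How high is the barrier of this step? Which number do I call the barrier, when one saddle point can be counted in several kinds of energy? How far does that number move when I change the level of theory on fixed geometries? I fix my convention before I answer. What follows is electronic energy at ωB97M-V/def2-TZVP on geometries from B3LYP-D3(BJ)/def2-SVP in the gas phase wherever nothing else is named, with each barrier counted from the separated molecules.

I take the bare number now. The calculation gives this step a barrier in electronic energy above the separated molecules at ωB97M-V/def2-TZVP//B3LYP-D3(BJ)/def2-SVP in the gas phase that comes to 15.2 kcal/mol. That is my anchor.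

Next I walk through the kinds of energy, one at a time. Zero-point energy is the vibrational energy that a molecule keeps even at absolute zero. With that term included, I write down a barrier in electronic energy with zero-point energy above the separated molecules at ωB97M-V/def2-TZVP//B3LYP-D3(BJ)/def2-SVP in the gas phase that comes to 16.2 kcal/mol. I move on to the next term, and the step shows a barrier in enthalpy above the separated molecules at ωB97M-V/def2-TZVP//B3LYP-D3(BJ)/def2-SVP in the gas phase that comes to 15.6 kcal/mol. One term further, I note a barrier in free energy (harmonic, 1 atm) above the separated molecules at ωB97M-V/def2-TZVP//B3LYP-D3(BJ)/def2-SVP in the gas phase that comes to 30.6 kcal/mol. Now the low modes. I change their treatment and get a barrier in free energy (low modes after Grimme, 1 atm) above the separated molecules at ωB97M-V/def2-TZVP//B3LYP-D3(BJ)/def2-SVP in the gas phase that comes to 30.9 kcal/mol. The standard state remains. I go back to the harmonic modes and reach a barrier in free energy (harmonic, 1 M) above the separated molecules at ωB97M-V/def2-TZVP//B3LYP-D3(BJ)/def2-SVP in the gas phase that comes to 28.7 kcal/mol. I bring the Grimme treatment back in and reach a barrier in free energy (low modes after Grimme, 1 M) above the separated molecules at ωB97M-V/def2-TZVP//B3LYP-D3(BJ)/def2-SVP in the gas phase that comes to 29.0 kcal/mol.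

That settles the kinds of energy. I hold the geometries still and swap the level. Keeping the structures of the saddle point and of the minima on both sides as B3LYP-D3(BJ)/def2-SVP gave them, the barrier in electronic energy above the separated molecules in the gas phase is 4.4 kcal/mol at B3LYP-D3(BJ)/def2-SVP, 8.9 kcal/mol at M06-2X/6-311+G(d,p), 9.2 kcal/mol at ωB97X-D/def2-SVP and 15.2 kcal/mol at ωB97M-V/def2-TZVP. I check each swap against the level that made the geometries. For the first pair, going from B3LYP-D3(BJ)/def2-SVP to M06-2X/6-311+G(d,p)//B3LYP-D3(BJ)/def2-SVP, in electronic energy in the gas phase, raises the barrier, counted from the separated molecules, by 4.5 kcal/mol. For the second pair, going from B3LYP-D3(BJ)/def2-SVP to ωB97X-D/def2-SVP//B3LYP-D3(BJ)/def2-SVP, in electronic energy in the gas phase, raises the barrier, counted from the separated molecules, by 4.8 kcal/mol.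

One thing is left: where the step leads. The step has a -49.5 kcal/mol reaction energy in electronic energy between the minima at the two ends of the path at ωB97M-V/def2-TZVP//B3LYP-D3(BJ)/def2-SVP in the gas phase. It also has a -57.3 kcal/mol reaction energy in electronic energy between the minima at the two ends of the path at B3LYP-D3(BJ)/def2-SVP in the gas phase.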